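`[CuH:3]<-1(<-[C]2N(c3c(cc(cc3C)C)C)C=CN2c2c(cc(C)cc2C)C)<-[CH2:4]=[CH:1]1CSc1nc(ns1)NC(=O)Nc1ccc(c(c1)C(F)(F)F)Cl`

The organic partner is an alkene, C1-C4, held side-on by Cu3. C4 is a terminal methylene group, and C1 carries a methylene group linked through sulfur to an aromatic ring with a sulfur and two nitrogens; that ring holds a urea ending in a phenyl group with a chlorine and a trifluoromethyl group. The step is drawn as `[CuH:3]<-1(<-[C]2N(c3c(cc(cc3C)C)C)C=CN2c2c(cc(C)cc2C)C)<-[CH2:4]=[CH:1]1CSc1nc(ns1)NC(=O)Nc1ccc(c(c1)C(F)(F)F)Cl>>[Cu:3]([CH2:4][CH2:1]CSc1snc(NC(Nc2ccc(c(c2)C(F)(F)F)Cl)=O)n1)<-[C]1N(c2c(C)cc(cc2C)C)C=CN1c1c(cc(cc1C)C)C`. The ligands on Cu3 at the start include a dimesityl imidazolylidene carbene, and H3 is bonded to Cu3 as well. The carbene is bonded to Cu3 through its carbon, which sits between two ring nitrogens, and it stays on the metal from start to end. As drawn, the step is an insertion of an alkene into a copper-hydrogen bond that leaves copper on the end carbon. As drawn, C1-H3 forms while Cu3-H3 and Cu3-C1 break. The product is an alkyl on Cu3 in which C1 has become a methylene group, while the thioether, the aromatic ring and the urea keep all their bonds. The neural network potential OrbMol v2 gave the structures and energies; the potential was trained to reproduce ωB97M-V/def2-TZVPD, and geometries and energies carry a correction from a small network, which learned at that level from related steps but from none that leave copper on the end carbon. Three questions stay open in the drawing. Which end of the alkene takes H3? The drawing set the direction of addition, the calculation did not find it, and the direction that puts Cu3 on C1 is not told here. Does the hydride reach the alkene first? Whether the hydride would take another group of the molecule first was not examined. Which spin state applies along the way? All three points were treated with paired spins, as a singlet. The shape comes next, starting with the atom that moves. What becomes of the contact between the metal and H3 on the way up? In the first minimum Cu3-H3 is 1.57 Å, at the saddle point 1.62 Å. How far has the new partner of H3 come by then? At the transition state C1-H3 is 1.59 Å. The alkene and its hold on the metal follow. Cu3-C1 is 2.06 Å in the first minimum and 2.02 Å at the saddle point, and in the first minimum C1-C4 is 1.38 Å, at the transition state 1.45 Å. No bond lengths are quoted for the end, as too few were checked. The energies complete the walk. The measure is gas-phase electronic energy, from the first minimum. From that zero, the insertion faces an activation barrier of 14.2 kcal/mol. One initial conformer stands behind the barrier. The step ends 20.2 kcal/mol below its start. Zero-point energy is missing from the electronic energies, while a hydrogen moves in this step.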